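I start with what the forecaster could see: the structures, the bonds that change, the level, the medium and what was asked. It could see no energy, no length and no charge from the calculation. Here is the step as drawn: `C[Si](C)(C)/[C:1](=[CH:4]/[C:6](C)=[O:9])[CH3:2]>>C[Si](C)(C)[C:1](/[CH:4]=[C:6](/C)[OH:9])=[CH2:2]`. The step drawn here, read from left to right, is a [1,5] sigmatropic shift of hydrogen from a methyl group, cis to the carbonyl group, to the oxygen of an enone or enal, giving a dienol.

I read the atoms one at a time. C1 carries the trimethylsilyl group and the methyl carbon C2. C1 is double-bonded to C4. C4 is joined to C6. C6 bears the carbonyl oxygen O9 and another methyl group. The drawing puts C2 on the same side of C1-C4 as C6. H2 is one of the hydrogens on C2.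

Now the bonds. H2-O9 forms. H2-C2 breaks. Those two move the hydrogen. The drawing changes the chain with them: C2-C1 rises to a double bond, C1-C4 drops to a single bond, C4-C6 rises to a double bond and C6-O9 drops to a single bond. So the product has a hydroxyl group on C6 and a methylene end at C2. I have the structures straight.

Now the forecaster's reasoning. The forecaster reasoned that H2 must be shared between two atoms far apart in the reactant. The forecaster thought that this sharing would set the height of the barrier. It judged that the silyl group would do little to lower it. It guessed a value for the barrier on that reasoning. The forecaster argued that losing the carbon-oxygen double bond should leave the product above the reactant. It concluded that the transition state should resemble the product. The forecaster expected a late saddle point. It pictured H2 already closer to O9 than to C2. It expected the carbon-hydrogen bond to be substantially stretched. It expected the oxygen-hydrogen bond to be only moderately longer than its final value. It guessed one length for each of the two bonds.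

I turn to the calculation now. The level is ωB97M-V/def2-TZVP//B3LYP-D3(BJ)/def2-SVP in the gas phase, the energies are given in electronic energy with zero-point energy and a barrier is counted from the reactant at its lowest located minimum, unless something else is named. My first question is how high the climb is. On the geometries optimised at B3LYP-D3(BJ)/def2-SVP, the saddle point's and those of the minima on both sides, the barrier in electronic energy with zero-point energy above the reactant at its lowest located minimum in the gas phase comes to 25.5 kcal/mol at B3LYP-D3(BJ)/def2-SVP, 28.4 kcal/mol at M06-2X/def2-TZVP, 27.7 kcal/mol at ωB97X-D/def2-SVP, 28.8 kcal/mol at ωB97X-D/def2-TZVP and 28.8 kcal/mol at ωB97M-V/def2-TZVP. The blind forecast of 36.0 kcal/mol for the barrier in electronic energy with zero-point energy above the reactant at its lowest located minimum at ωB97M-V/def2-TZVP//B3LYP-D3(BJ)/def2-SVP in the gas phase proved 7.2 kcal/mol too high.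

Next question: what does a continuum around the molecule do to that barrier? The barrier, counted from the reactant at its lowest located minimum, rises by 1.1 kcal/mol on the way from the gas phase into a conductor-like polarizable continuum model of acetonitrile, at B3LYP-D3(BJ)/def2-SVP, in electronic energy. The barrier, counted from the reactant at its lowest located minimum, moves by 0.5 kcal/mol on the way from the gas phase into a conductor-like polarizable continuum model of toluene, at B3LYP-D3(BJ)/def2-SVP, in electronic energy: the two values count as about the same.

Where does the path end in energy? The step comes with a reaction energy that comes to 10.2 kcal/mol in electronic energy with zero-point energy between the reactant and the product, each at its lowest located minimum at ωB97M-V/def2-TZVP//B3LYP-D3(BJ)/def2-SVP in the gas phase.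

I move on to the shape of the path. The path has a single stage. The saddle point has a single imaginary frequency of 1777i cm-1.

I take the geometry one bond at a time, and the carbon side comes up now. On that side I begin with H2-C2 measuring 1.10 Å at the reactant end of the path. The optimised structure has H2-C2 measuring 1.38 Å at the transition state. The forecast of 1.42 Å for H2-C2 proved 0.04 Å too long, which counts as a hit.

I take the oxygen side next. There I find H2-O9 measuring 0.97 Å at the product end of the path. The computed saddle point has H2-O9 measuring 1.26 Å at the transition state. The forecast of 1.22 Å for H2-O9 proved 0.04 Å too short, which counts as a hit.

Lengths tell me where H2 stands. Now I want the electrons. Bond orders are Wiberg bond orders in the IAO basis and charges are IAO charges, at B3LYP-D3(BJ)/def2-SVP. The two bonds to the moving hydrogen show H2-O9 with a bond order of 0.41 at the transition state and H2-C2 with a bond order of 0.44. The carbon chain carries C2-C1 with a bond order of 1.37 and C1-C4 with a bond order of 1.41. The carbonyl end has C4-C6 with a bond order of 1.35 and C6-O9 with a bond order of 1.41.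

The charges are next, and I set each atom beside itself. The moving atom shows 0.16 e on H2 at the reactant end of the path and 0.26 e on H2 at the transition state. The carbon it leaves shows -0.38 e on C2 at the reactant end of the path and -0.45 e on C2 at the transition state. The oxygen it reaches shows -0.42 e on O9 at the reactant end of the path and -0.43 e on O9 at the transition state.

Now I watch the mode itself. H2-O9 makes up 54% of the stretching of the two forming and breaking bonds in the imaginary mode. H2-C2 makes up 46% of the stretching of the two forming and breaking bonds in the imaginary mode.

One question remains: where on the path does the saddle point stand? H2-O9 has covered 50% of the way to its product bond order at the transition state. H2-C2 has covered 54% of the way to its product bond order. On average the two forming and breaking bonds stand at 52% of their change in bond order. The pair shows a synchronicity of 0.96 at the transition state. At the transition state, H2-C2 and H2-O9 are about equally far along. The blind forecast that the transition state would be late does not hold: the saddle point is central.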